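`O=C[NH:4][CH:1]1C[CH2:2]1`

The reactant is a formamide whose nitrogen N4 carries a cyclopropyl group, and the formyl group and the three-membered ring therefore both sit on N4. The step as drawn is `O=C[NH:4][CH:1]1C[CH2:2]1>>O=C[NH+:4]=[C-:1]C[CH3:2]`. In this step, as in every member of its class, a carbon-hydrogen bond forms, a carbon-carbon bond breaks, a carbon-hydrogen bond breaks and a carbon-nitrogen single bond becomes a double bond; the members are steps that start from one molecule, all from two public data sets and recomputed here. In the steps of one class the same bonds change and the same ones share an atom; the members have at most 10 non-hydrogen atoms. C1 is the ring carbon bonded to N4, and it bears the hydrogen H1. C2 is a methylene carbon of the same ring, bonded directly to C1; the third ring atom is an unlabelled methylene carbon bonded to both. N4 also bears one hydrogen, and the reactant has no formal charges. C1-C2 breaks, which opens the ring. C1-H1 breaks and C2-H1 forms, and N4-C1 rises to a double bond. C1 is an atom of three of these four bond changes. At the saddle point, three of the four named atoms form a ring and the other labelled atom lies outside it. The product is an open chain in which C2 is the methyl end of an ethyl group on C1. C1 now bears no hydrogen and has a formal negative charge, and the neighbouring N4 has a formal positive charge.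
On geometries from B3LYP-D3(BJ)/def2-SVP throughout: electronic energies in the gas phase, with barriers from the minimum at the reactant end of the path. This step's barrier is 59.4 kcal/mol at B3LYP-D3(BJ)/def2-SVP and 59.8 kcal/mol at ωB97M-V/def2-TZVP: it moves by +0.4 kcal/mol. For that change the class's median is +5.3 kcal/mol over 94 steps computed alike; eight of ten lie between +0.8 kcal/mol and +9.3 kcal/mol; this step lies under the lower end of that span. What to allow for on a next step of this class computed alike: 4.5 kcal/mol around the barrier at B3LYP-D3(BJ)/def2-SVP with the class's median added, as in eight of ten or more of these steps. Left as it stands, this step's 59.4 kcal/mol at B3LYP-D3(BJ)/def2-SVP lies 0.4 kcal/mol from its barrier at ωB97M-V/def2-TZVP; adding the median gives 64.7 kcal/mol and leaves 4.9 kcal/mol: outside the allowance; here the barrier at B3LYP-D3(BJ)/def2-SVP taken as it is lies nearer than the sum. This step belongs to the 94 steps counted.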